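`CCO[C@H:8]1[O:3][CH:2]=[C:6]1C`

Start with the groups on the ring. The reactant holds a ring of four atoms, three carbons and one oxygen, and two groups hang on it. An ethoxy group sits on C8, which also bears a hydrogen and is the one stereocentre of the molecule. The ring neighbours of C8 are O3 and C6, so this carbon is bonded to two oxygens, the ring oxygen and the ethoxy oxygen. A methyl group sits on C6, right next to C8. C2 carries a hydrogen and no other group; it is joined to O3 by a single bond and to C6 by a double bond. O3 and C6 share no bond, and neither do C2 and C8.

The reaction as drawn is `CCO[C@H:8]1[O:3][CH:2]=[C:6]1C>>CCO/[CH:8]=[C:6](\C)[CH:2]=[O:3]`.

As drawn, from left to right, this step is a four-electron ring opening of a 2H-oxete.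

Across the arrow the ring is gone. No atom leaves and none comes in, and no bond to hydrogen changes. O3-C8 breaks, and that is the one bond lost. O3-C2 rises to a double bond, which leaves O3 with C2 as its single neighbour. C6-C8 rises to a double bond, and C2-C6 drops to a single bond. The ethoxy group stays on C8 and the methyl group stays on C6, so these two groups now stand on the two ends of a carbon-carbon double bond, and C2 hangs on C6 as a carbonyl carbon.

Four bonds change, and the calculation can now follow them. The level is B3LYP-D3(BJ)/def2-SVP in the gas phase and the energies are given in electronic energy, unless something else is named; a barrier is counted from the minimum at the reactant end of the path. By bond order is meant the Wiberg bond order in the IAO basis, by charge the IAO charge.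

How far apart do O3 and C8 stand on the way up from the ring? At 5% of the stretch of the path in which the bonds change the electronic energy at B3LYP-D3(BJ)/def2-SVP in the gas phase is 3.5 kcal/mol above the minimum at the reactant end of the path, with O3-C8 at 1.59 Å (bond order 0.78).

The same pair of atoms, O3 and C8, is the one to look at again. Then, at 50% of that stretch the energy is 11.9 kcal/mol, with O3-C8 at 1.97 Å (bond order 0.45).

At 50% of that stretch the path is not yet at its end: the energy there lies 41.4 kcal/mol above the minimum at the product end of the path. The step has a reaction energy of -29.5 kcal/mol in electronic energy between the minima at the two ends of the path at B3LYP-D3(BJ)/def2-SVP in the gas phase.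

Where does the transition state lie? The transition state lies at 52% of the stretch of the path in which the bonds change, and judged by how far the bond changes have come, the transition state is central.

How many stages does the path have? The path has a single stage.

How high is the transition state above the ring? The calculation finds a barrier in electronic energy above the minimum at the reactant end of the path at B3LYP-D3(BJ)/def2-SVP in the gas phase that comes to 12.0 kcal/mol. Beside it stands a barrier in electronic energy above the minimum at the reactant end of the path at ωB97M-V/def2-TZVP//B3LYP-D3(BJ)/def2-SVP in the gas phase that comes to 14.8 kcal/mol.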